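`C=[C:1]=[CH2:2].C[C:6](=O)[CH:5](C)C`

Which of the bonds C5-C1, C6-C2, C5-C6 and C2-C1 are made, and which are broken, in `C=[C:1]=[CH2:2].C[C:6](=O)[CH:5](C)C>>C=[C:1]([CH2:2][C:6](C)=O)[CH:5](C)C`? The steps of one class all share one pattern of changing bonds between the same elements; in this step two carbon-carbon bonds form, a carbon-carbon bond breaks and a carbon-carbon double bond becomes a single bond; the members are steps that start from two molecules, taken from a public data set and computed anew. The class takes in which changing bonds share an atom and leaves out all else in a structure; in size the members go up to 10 non-hydrogen atoms.

Which molecules carry these atoms? One is allene, `C=[C:1]=[CH2:2]`, a chain of three carbons joined by two double bonds. C1 is its central carbon and bears no hydrogen. C2 is one methylene end, and an unlabelled methylene end stands on the far side of C1. The other molecule is a ketone, `C[C:6](=O)[CH:5](C)C`. Its carbonyl carbon C6 bears the oxygen, a methyl group and C5. C5 is the central carbon of an isopropyl group, with one hydrogen and two methyl groups on it.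

How do the bonds change? C5-C6, the single bond between the carbonyl carbon and the isopropyl group, breaks. C5-C1 forms and joins the isopropyl group to the central carbon of the allene. C6-C2 forms and joins the carbonyl carbon to a methylene end. C2-C1 drops to a single bond.

What does each reacting atom bear in the product, `C=[C:1]([CH2:2][C:6](C)=O)[CH:5](C)C`? C1 bears the isopropyl group, C2, and a methylene end by a double bond. C2 is a methylene link between C1 and C6, and C6 is the carbonyl carbon of a methyl ketone.

What shape do the reacting atoms take at the saddle point? There, C1, C2, C5 and C6 form a ring of four atoms.

The two barriers are taken from the separated molecules; one level serves throughout, B3LYP-D3(BJ)/def2-SVP, for geometries and harmonic frequencies too; free energies are for ideal gases at 1 atm each, 298.15 K; in this class two molecules meet at the saddle point. To the electronic barrier are added the changes in zero-point energy and thermal enthalpy and the entropy term, which is minus the temperature times the change in entropy. This step's barrier: 75.2 kcal/mol in electronic energy, 87.8 kcal/mol in free energy; the correction is +12.6 kcal/mol. By itself the entropy term is +12.8 kcal/mol: two molecules that moved freely are one unit at the saddle point, and that motion is now vibration. 186 steps of the class are counted: their median correction is +13.8 kcal/mol, and four of five run from +12.2 kcal/mol to +15.2 kcal/mol; this step's correction lies inside that range. For a further step of the class: its electronic barrier plus 13.8 kcal/mol, margin 1.6 kcal/mol: enough in at least four of five counted steps. Tried on this step: 75.2 kcal/mol and 13.8 kcal/mol add up to 89.0 kcal/mol; the calculation gives 87.8 kcal/mol: 1.2 kcal/mol off, inside the margin.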